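Start with the groups on the reacting atoms in this reaction: `CO/[CH:3]=[CH:7]/[CH:6]=[CH:4]/C.C/[CH:5]=[CH:8]/[N+](=O)[O-]>>CO[C@@H:3]1[CH:7]=[CH:6][C@H:4](C)[C@@H:8]([N+](=O)[O-])[C@@H:5]1C`. The step drawn here, read from left to right, is a Diels-Alder reaction. What sits at the ends of the diene, `C/[CH:4]=[CH:6]/[CH:7]=[CH:3]/OC`? You read a chain of four carbons, C3, C7, C6 and C4, with double bonds at C7-C3 and C4-C6. A methoxy group stands on C3, and a methyl group stands on C4. And the other molecule, `C/[CH:5]=[CH:8]/[N+](=O)[O-]`? It has one carbon-carbon double bond, C8-C5, with a nitro group on C8 and a methyl group on C5. Which bonds change? C4-C8 forms, and C3-C5 forms. C4-C6 drops to a single bond, C7-C3 drops to a single bond, and C8-C5 drops to a single bond. C6-C7 rises to a double bond. What is new in the product, `CO[C@@H:3]1[CH:7]=[CH:6][C@H:4](C)[C@@H:8]([N+](=O)[O-])[C@@H:5]1C`? It has a new six-membered ring, in which C3 bears the methoxy group, C4 and C5 bear a methyl group each, and C8 bears the nitro group. The transition state is exo, with the nitro group as the reference group. One level throughout, B3LYP-D3(BJ)/def2-SVP, gas phase, geometries and harmonic frequencies included; in this class two molecules meet at the saddle point; each barrier is taken from the separated molecules. To the electronic barrier is added the change in zero-point energy, the energy that a molecule's vibrations keep even at absolute zero. This step has an electronic barrier of 8.3 kcal/mol; with zero-point energy it stands at 10.1 kcal/mol: a correction of +1.8 kcal/mol. The class is counted over 3,922 steps: their median correction is +1.7 kcal/mol, and four in five of them fall between +1.3 kcal/mol and +2.1 kcal/mol; the step told here lies inside that range. A margin of 0.4 kcal/mol around the electronic barrier plus 1.7 kcal/mol took in at least four in five of these steps: keep it for a further step. Applied here the rule yields 10.0 kcal/mol, the calculation 10.1 kcal/mol; that leaves 0.1 kcal/mol, which is inside the margin. B3LYP-D3(BJ)/def2-SVP puts this step's electronic barrier too low: on the same geometries ωB97M-V/def2-TZVP gives 15.9 kcal/mol.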